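In `O=C[C:4]1=[CH:5][CH:2]=[CH:9][CH2:3][S:8](=O)(=O)[CH2:6]1>>O=C[C:4](/[CH:5]=[CH:2]\[CH:9]=[CH2:3])=[CH2:6].O=[S:8]=O`, two bonds have to break, C3-S8 and C6-S8, the two links that tie the sulfur into the ring. As drawn, from left to right, this step is a cheletropic loss of sulfur dioxide from a 2,7-dihydrothiepine 1,1-dioxide to a hexa-1,3,5-triene whose middle double bond is cis along the chain.

The starting material `O=C[C:4]1=[CH:5][CH:2]=[CH:9][CH2:3][S:8](=O)(=O)[CH2:6]1` is a seven-membered ring of six carbons and one sulfur, S8, which carries two oxygens as a sulfone. S8 has a methylene group on either side, C3 and C6. C6 is joined to C4, which carries a formyl group and no hydrogen; C3 is joined to C9, which bears one hydrogen. The rest of the ring holds two drawn double bonds, one between C4 and C5 and one between C2 and C9, linked by the single bond C2-C5. On the carbon side, C3-C9, C2-C5 and C4-C6 each rise to a double bond, and C9-C2 and C5-C4 each drop to a single bond. In the open chain `[CH2:3]=[CH:9]/[CH:2]=[CH:5]\[C:4](=[CH2:6])C=O`, C3 and C6 are methylene ends, and S8 departs with its two oxygens as `O=S=O`.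

Both barriers are electronic energies in the gas phase, counted from the reactant at its lowest located minimum, on geometries from B3LYP-D3(BJ)/def2-SVP. This step's barrier reads 20.0 kcal/mol at B3LYP/def2-SVP and 21.7 kcal/mol at B3LYP-D3(BJ)/def2-SVP, a move by +1.7 kcal/mol. Over 109 steps of the class, computed alike, that change has a median of +1.6 kcal/mol; its middle eight tenths run from +0.8 kcal/mol to +1.8 kcal/mol: this step lies inside that span. The barrier at B3LYP/def2-SVP with the class's median added came within 0.8 kcal/mol of the barrier at B3LYP-D3(BJ)/def2-SVP in eight of ten or more of these steps: allow for as much on a next step of the class. Two distances for this step: 1.7 kcal/mol between its barriers at B3LYP/def2-SVP and at B3LYP-D3(BJ)/def2-SVP as they stand, 0.1 kcal/mol once the median is added (21.6 kcal/mol): the latter is within the allowance. This step is one of the 109 steps counted. This step's barrier is better taken from ωB97M-V/def2-TZVP, which on the same geometries gives 38.0 kcal/mol.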